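`C1CO[B-:2]([CH3:5])([O:4][OH:7])O1`

Boron is the centre of everything here. B2 sits in a five-membered ring, bonded to two ring oxygens, and the other two atoms of that ring are carbons, a plain bridge between the oxygens. Next to the ring oxygens, B2 carries a methyl group through C5 and a hydroperoxide group through O4. The drawing puts a formal negative charge on B2. O4 is bonded to B2 and to O7, and O7 carries the hydrogen of the group. C5 has three hydrogens and is bonded to B2.

The reaction as drawn is `C1CO[B-:2]([CH3:5])([O:4][OH:7])O1>>C1CO[B-:2]([O:4][CH3:5])([OH:7])O1`.

As drawn, from left to right, this step is a 1,2-shift of a carbon group from boron to oxygen in the hydroperoxide adduct of a boronic ester or a borane, the kind of step met in its oxidation.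

On the right-hand side C5 sits on O4, giving a methoxy group on boron, and O7 sits on B2 as a hydroxy group. B2 keeps its formal negative charge, and the five-membered ring is the same on both sides. Comparing the two drawings, C5-O4 forms and B2-O7 forms, while C5-B2 breaks and O4-O7 breaks. B2 and O4 stay bonded from left to right. What the drawings leave open is how high the climb is, where the transition state lies and in what sequence the four bonds change.

By bond order is meant the Wiberg bond order in the IAO basis. Barriers are counted from the minimum at the reactant end of the path; unless something else is named they are given in electronic energy, in a conductor-like polarizable continuum model of water, at B3LYP-D3(BJ)/ma-def2-SVP (with p functions on hydrogen); the geometries were optimised in that medium too.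

To follow the path, read C5 against both B2 and O4, and O4 against O7. In the calculation, 1% into the stretch of the path in which the bonds change, the electronic energy at B3LYP-D3(BJ)/ma-def2-SVP (with p functions on hydrogen) in a conductor-like polarizable continuum model of water stands at 9.6 kcal/mol above the minimum at the reactant end of the path; C5-O4 is 2.29 Å long (bond order 0.06), B2-O7 is 2.65 Å long (0.02), C5-B2 is 1.68 Å long (0.82), O4-O7 is 1.60 Å long (0.89).

How high is the barrier to moving C5 from B2 to O4? The calculation gives a barrier of 22.0 kcal/mol in electronic energy above the minimum at the reactant end of the path at B3LYP-D3(BJ)/ma-def2-SVP (with p functions on hydrogen) in a conductor-like polarizable continuum model of water. Beside it stands a barrier of 33.4 kcal/mol in electronic energy above the minimum at the reactant end of the path at ωB97M-V/def2-TZVP//B3LYP-D3(BJ)/ma-def2-SVP (with p functions on hydrogen) in a conductor-like polarizable continuum model of water.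

Where on the way does the transition state of this shift of C5 lie? The transition state lies at 15% of the stretch of the path in which the bonds change.

And how far have the changes at C5, O4, O7 and B2 come there? Judged by how far the bond changes have come at the transition state, 34% on average (under 40% early, over 60% late), the transition state is early; the per cent of the stretch says where it lies on the way, which is another measure. The path runs in two stages through a single transition state, with no minimum between them.

Do C5-B2, O4-O7, C5-O4 and B2-O7 change together or one after the other? Along the path O4-O7 changes before B2-O7, and along the path B2-O7 lags behind C5-B2.

Which of the two bonds at O7 has come further at the transition state? At the transition state, B2-O7 is less advanced than O4-O7. And which of the two bonds at O4 that change? At the transition state, C5-O4 is less advanced than O4-O7.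

The bond to watch now is B2-O7, with C5-O4 beside it. 75% into the stretch of the path in which the bonds change, the electronic energy at B3LYP-D3(BJ)/ma-def2-SVP (with p functions on hydrogen) in a conductor-like polarizable continuum model of water stands at 43.7 kcal/mol below the minimum at the reactant end of the path; C5-O4 is 1.42 Å long (bond order 0.95), B2-O7 is 2.42 Å long (0.26), C5-B2 is 2.38 Å long (0.02), O4-O7 is 2.75 Å long (0.02). The point at 75% of that stretch is not the path's end: its energy stands 34.9 kcal/mol above the minimum at the product end of the path. The step has a reaction energy in electronic energy between the minima at the two ends of the path at B3LYP-D3(BJ)/ma-def2-SVP (with p functions on hydrogen) in a conductor-like polarizable continuum model of water that comes to -78.6 kcal/mol.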